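`C/[C:3](C(=[OH+])[CH:4]=[CH2:6])=[CH:1]\C(F)(F)F`

The bonds to be made and broken among C1, C3, C4 and C6 are read from the reaction as drawn: `C/[C:3](C(=[OH+])[CH:4]=[CH2:6])=[CH:1]\C(F)(F)F>>C[C:3]1=C(O)[CH+:4][CH2:6][C@@H:1]1C(F)(F)F`. As drawn, from left to right, this step is a Nazarov cyclisation. The reactant is an open-chain cation and holds no ring. Its backbone is a chain of five carbons: C6, C4, an unlabelled carbon that bears oxygen, C3 and C1. That unlabelled carbon is double-bonded to an oxygen, and this oxygen carries one hydrogen and the formal positive charge. On one side of this carbon stands a vinyl group, in which C4 bears one hydrogen and C6 is a methylene end, with C6-C4 as its double bond. On the other side stands C3, which bears a methyl group and is double-bonded to C1. C1 bears one hydrogen and a trifluoromethyl group. The two ends of the chain are therefore C6 and C1. Between these two atoms C6-C1 forms, and it is the one new bond of the step. C6-C4 drops to a single bond, C3-C1 drops to a single bond, and no bond breaks. The product is an isomer of the reactant and is also a cation. It holds a five-membered carbon ring. In this ring C6 is a methylene group, and C1 is a stereocentre that keeps its hydrogen and the trifluoromethyl group. C4 bears one hydrogen and the formal positive charge. C3 keeps the methyl group and is double-bonded to the oxygen-bearing carbon, whose oxygen is now a hydroxyl group. In this class one molecule passes through the saddle point; level, geometries and harmonic frequencies: B3LYP-D3(BJ)/def2-SVP, gas phase; both barriers count from the reactant at its lowest located minimum. Vibrations keep half a quantum each even at absolute zero: the zero-point energy; its change on the way to the saddle point goes into the barrier. This reaction's barrier: 14.2 kcal/mol in electronic energy, 13.5 kcal/mol with zero-point energy; the correction is -0.7 kcal/mol. 133 reactions of the class are counted: their median correction is -0.8 kcal/mol, and four of five run from -1.0 kcal/mol to -0.5 kcal/mol. For a further reaction of the class: its electronic barrier less 0.8 kcal/mol, margin 0.3 kcal/mol: enough in at least four of five counted reactions. What the median correction gives here, 13.4 kcal/mol, misses the computed 13.5 kcal/mol by 0.1 kcal/mol: inside the margin.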